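`COC/[CH:1]=[CH:6]/[CH:4]=[CH2:7].N#C[C:9]#[CH:8]>>COC[C@@H:1]1[CH:6]=[CH:4][CH2:7][C:9](C#N)=[CH:8]1`

`CC/[CH:1]=[CH:6]/[CH:4]=[CH2:7].N#C[C:9]#[CH:8]>>CC[C@H:1]1[CH:6]=[CH:4][CH2:7][C:9](C#N)=[CH:8]1`

As drawn, from left to right, either reaction is a Diels-Alder reaction with an alkyne as the dienophile.

One group changes between the two structures: the methoxymethyl member has a methoxymethyl group on C1, and the ethyl member has an ethyl group there. Both groups are joined to C1 through a methylene carbon. Beyond that carbon, the methoxymethyl member has an ether oxygen bearing a methyl, and the ethyl member has a methyl directly.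

The diene in each member is the open chain C1, C6, C4, C7, with double bonds at C1-C6 and C4-C7 and a bare methylene end at C7. The partner is the same molecule in both: a terminal alkyne with a triple bond at C9-C8, a cyano group on C9 and a hydrogen on C8.

Two bonds form, C7-C9 and C1-C8, and no bond breaks. C1-C6 drops to a single bond, C4-C7 drops to a single bond, and C4-C6 rises to a double bond. C9-C8 goes from triple to double. The changed group sits directly on C1, a reacting atom that carries the new bond C1-C8.

Each product is a six-membered carbon ring, in the order C1, C6, C4, C7, C9, C8, with double bonds at C4-C6 and C9-C8. The cyano group stays on C9, and the changed group stays on C1, now a stereocentre.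

No structure is optimised anew for either level: the geometries are those of B3LYP-D3(BJ)/def2-SVP; gaps of 1.0 kcal/mol or less are left uncalled; the barriers are given in electronic energy, in the gas phase; the two barriers have the same kind of zero: the separated molecules.

The methoxymethyl member comes to a barrier of 11.9 kcal/mol at B3LYP-D3(BJ)/def2-SVP, the ethyl member to one of 13.4 kcal/mol; the methoxymethyl member's is the lower by 1.5 kcal/mol.

At ωB97M-V/def2-TZVP, the methoxymethyl member has a barrier of 17.9 kcal/mol and the ethyl member one of 19.0 kcal/mol: the methoxymethyl member has the lower barrier, by 1.1 kcal/mol.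

Between B3LYP-D3(BJ)/def2-SVP and ωB97M-V/def2-TZVP the two barriers move by +6.0 kcal/mol (the methoxymethyl member) and +5.6 kcal/mol (the ethyl member); taken as the ethyl member's barrier less the methoxymethyl member's, the gap is +1.5 kcal/mol at B3LYP-D3(BJ)/def2-SVP and +1.1 kcal/mol at ωB97M-V/def2-TZVP, a move of 0.4 kcal/mol.

Over 215 counted pairs, made of 239 reactions of this class, a single barrier moves by a median of 5.9 kcal/mol, the gap of a pair by a median of 0.5 kcal/mol, signs left aside; eight of ten gaps stay within 1.0 kcal/mol; 138 of the pairs have a gap that is called at B3LYP-D3(BJ)/def2-SVP: at ωB97M-V/def2-TZVP the order is kept in 113 of these, turned round in 1 and too close to call in 24; this pair is among those counted.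

When a further pair of the class is taken up, the estimate of the gap at ωB97M-V/def2-TZVP is the gap at B3LYP-D3(BJ)/def2-SVP, to within 1.0 kcal/mol in eight cases of ten; a single barrier is another matter: its median move, 5.9 kcal/mol, is at least twice the gap's, 0.5 kcal/mol; how true either level is lies outside these numbers.

This pair's own move of the gap, 0.4 kcal/mol, lies within the 1.0 kcal/mol that covers eight cases of ten; the methoxymethyl member has the lower barrier at B3LYP-D3(BJ)/def2-SVP and at ωB97M-V/def2-TZVP alike: the order holds.

How often such an estimate holds was counted on some computed cases of the class; for further cases it may hold less often.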